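A ring of six reacting atoms carries the bond changes at the saddle point of the reaction `CO[CH2:6][C@H:8](C=O)[O:5][C:9](SC)=[S:3]>>CO/[CH:6]=[CH:8]/C=O.CS[C:9](=[O:5])[SH:3]`. Going round it, the atoms are H6, S3, C9, O5, C8 and C6. The step drawn here, read from left to right, is a Chugaev elimination.

What do the structures say must change? In `CO[CH2:6][C@H:8](C=O)[O:5][C:9](=[S:3])SC`, C8 bears the carbonyl group and O5, and O5 leads to C9, which carries the doubly bonded S3 and the methylthio group. C6, next to C8, bears the methoxy group and H6. The bond H6-S3 forms, while H6-C6 and C8-O5 break. C6-C8 rises to a double bond, O5-C9 rises to a double bond, and C9-S3 drops to a single bond. The products are `CO/[CH:6]=[CH:8]/C=O` and `CSC(=O)S`. At the saddle point the shape is s-cis: the non-reacting carbonyl group on C8 has its oxygen on the same side of its bond to C8 as the forming double bond C6-C8.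

Where do the structures come from? The saddle point and the minima on both sides were optimised at B3LYP-D3(BJ)/def2-SVP in the gas phase, and every other level here is a single point on those structures. Two questions stay open. How high is the barrier at each level? And how far does each number stand from the one at the geometry's own level?

Energies are given in electronic energy at B3LYP-D3(BJ)/def2-SVP in the gas phase and a barrier is counted from the reactant at its lowest located minimum, unless something else is named. On that footing the step faces a 38.5 kcal/mol barrier at B3LYP-D3(BJ)/def2-SVP in the gas phase, in electronic energy, above the reactant at its lowest located minimum. The first single point on these structures gives a 40.4 kcal/mol barrier at B3LYP/6-31G(d)//B3LYP-D3(BJ)/def2-SVP in the gas phase, in electronic energy, above the reactant at its lowest located minimum. A second single point brings a 37.6 kcal/mol barrier at B3LYP-D3(BJ)/def2-TZVP//B3LYP-D3(BJ)/def2-SVP in the gas phase, in electronic energy, above the reactant at its lowest located minimum. The third returns a 46.2 kcal/mol barrier at ωB97X-D/def2-SVP//B3LYP-D3(BJ)/def2-SVP in the gas phase, in electronic energy, above the reactant at its lowest located minimum. The fourth comes to a 46.4 kcal/mol barrier at ωB97M-V/def2-TZVP//B3LYP-D3(BJ)/def2-SVP in the gas phase, in electronic energy, above the reactant at its lowest located minimum.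

What do the same levels say of the two sides of the reaction? The geometry's own level gives a reaction energy of -0.4 kcal/mol at B3LYP-D3(BJ)/def2-SVP in the gas phase, in electronic energy, between the separate, relaxed molecules of the two sides. The first single point brings a reaction energy of -4.7 kcal/mol at B3LYP/6-31G(d)//B3LYP-D3(BJ)/def2-SVP in the gas phase, in electronic energy, between the separate, relaxed molecules of the two sides. The second returns a reaction energy of -6.2 kcal/mol at B3LYP-D3(BJ)/def2-TZVP//B3LYP-D3(BJ)/def2-SVP in the gas phase, in electronic energy, between the separate, relaxed molecules of the two sides. The third comes to a reaction energy of 1.1 kcal/mol at ωB97X-D/def2-SVP//B3LYP-D3(BJ)/def2-SVP in the gas phase, in electronic energy, between the separate, relaxed molecules of the two sides. The fourth gives a reaction energy of -1.6 kcal/mol at ωB97M-V/def2-TZVP//B3LYP-D3(BJ)/def2-SVP in the gas phase, in electronic energy, between the separate, relaxed molecules of the two sides.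

How far does each barrier stand from the value at the geometry's own level? Taking the levels in the same order, from B3LYP-D3(BJ)/def2-SVP to B3LYP/6-31G(d)//B3LYP-D3(BJ)/def2-SVP the barrier, counted from the reactant at its lowest located minimum, rises by 1.9 kcal/mol; both barriers are in electronic energy in the gas phase. Next, from B3LYP-D3(BJ)/def2-SVP to B3LYP-D3(BJ)/def2-TZVP//B3LYP-D3(BJ)/def2-SVP the barrier, counted from the reactant at its lowest located minimum, moves by 0.9 kcal/mol: the two values count as about the same; both barriers are in electronic energy in the gas phase. Then, from B3LYP-D3(BJ)/def2-SVP to ωB97X-D/def2-SVP//B3LYP-D3(BJ)/def2-SVP the barrier, counted from the reactant at its lowest located minimum, rises by 7.7 kcal/mol; both barriers are in electronic energy in the gas phase. And finally, from B3LYP-D3(BJ)/def2-SVP to ωB97M-V/def2-TZVP//B3LYP-D3(BJ)/def2-SVP the barrier, counted from the reactant at its lowest located minimum, rises by 7.9 kcal/mol; both barriers are in electronic energy in the gas phase.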